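Student: How high is the barrier when `C#C[C@H](C=O)CO` splits into `C=C=CC=O` and `C=O`, and what does the transition state look like?

Let us begin with what a forecaster had in hand before any number existed. It saw the drawn structures, the list of bonds that change, and the method and medium to be used. It saw no energy, no length and no bond order from the calculation.

The labelled reaction is `O=C[C@@H:8]([C:2]#[CH:5])[CH2:1][OH:7]>>O=C[CH:8]=[C:2]=[CH2:5].[O:7]=[CH2:1]`. The hydroxyl hydrogen H7 sits on O7. O7 is bonded to C1, C1 to C8, C8 to C2, and C2 to the terminal alkyne carbon C5. In the step C5-H7 forms, O7-H7 breaks and C1-C8 breaks. O7-C1 rises to a double bond, C8-C2 rises to a double bond, and C2-C5 drops to a double bond. The reacting atoms H7, O7, C1, C8, C2 and C5 form a ring of six atoms at the transition state.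

Now the reasoning from the structures alone. The forecaster reasoned that one cyclic transition state could move the hydrogen across while the carbon skeleton splits. It expected some help from the formyl group on C8, which should stabilise the character that C8 acquires as its neighbour departs. The forecaster thought the barrier would stay high all the same, since a strong bond from oxygen to hydrogen and a carbon-carbon single bond would have to be given up. It also reasoned that the linear alkyne end would have to bend to receive the hydrogen. For the geometry, the forecaster pictured the hydrogen roughly midway between its two partners. It expected the distance to oxygen to be the shorter of the two, since that bond should be the stronger and shorter one. The forecaster judged that the hydrogen would be shared almost evenly, and it concluded that the transition state should be central.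

Then comes the calculation, starting with the geometry of the hydrogen on its way. The optimised saddle point has a C5-H7 distance of 1.40 Å at the transition state. The forecast of 1.45 Å for C5-H7 is 0.05 Å longer than the calculated value and counts as a hit. On the oxygen side of the same hydrogen the structure shows an O7-H7 distance of 1.21 Å. For this second length, the forecast of 1.25 Å for O7-H7 is 0.04 Å longer than the calculated value and counts as a hit.

The carbon skeleton is next: the saddle point carries a C1-C8 distance of 2.17 Å, and the starting minimum has a C1-C8 distance of 1.55 Å at the reactant end of the path.

A word on conventions is needed here: by bond order is meant the Wiberg bond order in the IAO basis, by charge the IAO charge, at B3LYP-D3(BJ)/def2-SVP. On that scale, on average the three forming and breaking bonds stand at 49% of their change in bond order at the transition state. As to where the saddle point lies along the way, the blind forecast that the transition state would be central holds: the transition state is central.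

Your question about the height remains. Throughout this answer, energies are given in electronic energy at ωB97M-V/def2-TZVP//B3LYP-D3(BJ)/def2-SVP in the gas phase, unless something else is named, and a barrier is counted from the minimum at the reactant end of the path. The calculation gives a barrier in electronic energy above the minimum at the reactant end of the path at ωB97M-V/def2-TZVP//B3LYP-D3(BJ)/def2-SVP in the gas phase that comes to 41.9 kcal/mol. Against that number, the blind forecast of 42.0 kcal/mol for the barrier in electronic energy above the minimum at the reactant end of the path at ωB97M-V/def2-TZVP//B3LYP-D3(BJ)/def2-SVP in the gas phase lies 0.1 kcal/mol over the calculated value and counts as a hit.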